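The imine `C[Si](C)(C)C/[N:4]=[CH:6]/[CH:8]=[C:9](/C)[CH3:3]` carries a (trimethylsilyl)methyl group on N4, and the second member `C/[C:9]([CH3:3])=[CH:8]/[CH:6]=[N:4]/C1CC1` carries a cyclopropyl group on the same atom. Everything else in the two molecules is alike: N4 is double-bonded to C6, C6 is joined to C8, C8 is double-bonded to C9, and C9 bears the methyl carbon C3 and a second methyl group. The step is drawn as `C[Si](C)(C)C/[N:4]=[CH:6]/[CH:8]=[C:9](/C)[CH3:3]>>C[Si](C)(C)C[NH:4]/[CH:6]=[CH:8]\[C:9](C)=[CH2:3]`, and the cyclopropyl member has the same scheme as `C/[C:9]([CH3:3])=[CH:8]/[CH:6]=[N:4]/C1CC1>>C[C:9](=[CH2:3])/[CH:8]=[CH:6]\[NH:4]C1CC1`. H3-C3 breaks and H3-N4 forms. C3-C9 and C8-C6 rise to double bonds, while C9-C8 and C6-N4 drop to single bonds. The varied group stands directly on N4, the atom that receives H3.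

The forecaster reasoned that the (trimethylsilyl)methyl group would donate electron density and raise the basicity of N4. A more basic N4 should stabilise the transition state. The forecaster thought that the cyclopropyl group would pull density away from N4. The forecaster mistook the varied group, which stands directly on N4, for a remote one, and argued that a remote group would only modulate the basicity of N4. It expected the (trimethylsilyl)methyl member to have the lower barrier and guessed a value for the gap.

Unless something else is named, an energy here is an electronic energy at ωB97M-V/def2-TZVP on geometries from B3LYP-D3(BJ)/def2-SVP in the gas phase, and a barrier is counted from the reactant at its lowest located minimum. On the direction of the effect, the blind forecast that the (trimethylsilyl)methyl member would have the lower barrier holds: the barrier in electronic energy above the reactant at its lowest located minimum at ωB97M-V/def2-TZVP//B3LYP-D3(BJ)/def2-SVP in the gas phase for the (trimethylsilyl)methyl member, 28.7 kcal/mol, is lower than that for the cyclopropyl member, 32.4 kcal/mol. In the calculation, the barrier in electronic energy above the reactant at its lowest located minimum at ωB97M-V/def2-TZVP//B3LYP-D3(BJ)/def2-SVP in the gas phase of the (trimethylsilyl)methyl member lies 3.7 kcal/mol below that of the cyclopropyl member. The blind forecast of 1.5 kcal/mol for the gap by which the (trimethylsilyl)methyl member would lie below the other, both barriers taken in electronic energy above the reactant at its lowest located minimum at ωB97M-V/def2-TZVP//B3LYP-D3(BJ)/def2-SVP in the gas phase, came out 2.2 kcal/mol too small.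

The bonds to ask about at the transition state are H3-N4, on the atom with the varied group, and then H3-C3. By bond order is meant the Wiberg bond order in the IAO basis, at B3LYP-D3(BJ)/def2-SVP. At the saddle points, the two members are about the same in the mean share of their change in bond order that the two forming and breaking bonds have made, the share of its change in bond order that H3-N4 has made, the share of its change in bond order that H3-C3 has made and the synchronicity, all at the transition state. For the position along the path, the transition state is central in both members. The products are `C=C(C)/C=C\NC[Si](C)(C)C` and `C=C(C)/C=C\NC1CC1`. At this end of the step, the reaction energy in electronic energy between the separate, relaxed molecules of the two sides at ωB97M-V/def2-TZVP//B3LYP-D3(BJ)/def2-SVP in the gas phase for the cyclopropyl member, 5.8 kcal/mol, and that for the (trimethylsilyl)methyl member, 5.2 kcal/mol, are about the same. For the method of the geometries themselves, the barrier in electronic energy above the reactant at its lowest located minimum at B3LYP-D3(BJ)/def2-SVP in the gas phase for the (trimethylsilyl)methyl member, 25.4 kcal/mol, is lower than that for the cyclopropyl member, 28.6 kcal/mol.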